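A: Start with the groups on the reacting atoms in `FC(F)(F)C(F)(F)[c:11]1[cH:3][cH:4][c:10]([O:12][CH2:7][CH:9]=[CH2:1])[cH:13][cH:5]1>>FC(F)(F)C(F)(F)[C:11]1=[CH:3][C@@H:4]([CH2:1][CH:9]=[CH2:7])[C:10](=[O:12])[CH:13]=[CH:5]1`. C10 carries O12, O12 carries the allyl chain through C7, and the chain runs on to C9 and C1. C4, next to C10, carries one hydrogen, and the pentafluoroethyl group stands on C11, para to C10.

B: And what has to change between the two sides?

A: C4-C1 forms and O12-C7 breaks. C10-O12 rises to a double bond, C7-C9 rises to a double bond, and C9-C1 drops to a single bond. The step drawn here, read from left to right, is a Claisen-type [3,3]-sigmatropic rearrangement of an allyl vinyl or allyl aryl ether, sulfide or amine.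

B: What would one have expected from the structures alone?

A: The forecaster reasoned that the ring and its oxygen would take on negative charge at the saddle point. It reasoned that the withdrawing group on C11 should stabilise that charge and pull the barrier slightly down. The forecaster argued that the new carbonyl should roughly compensate the lost aromatic ring. It expected the product to lie below the reactant.

B: Then which barrier do we quote?

A: Barriers are counted from the reactant at its lowest located minimum; unless something else is named they are given in electronic energy, in the gas phase, at ωB97M-V/def2-TZVP//B3LYP-D3(BJ)/def2-SVP. The calculation finds a barrier in electronic energy above the reactant at its lowest located minimum at ωB97M-V/def2-TZVP//B3LYP-D3(BJ)/def2-SVP in the gas phase that comes to 40.9 kcal/mol. The blind forecast of 33.0 kcal/mol for the barrier in electronic energy above the reactant at its lowest located minimum at ωB97M-V/def2-TZVP//B3LYP-D3(BJ)/def2-SVP in the gas phase lies 7.9 kcal/mol under the calculated value.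

B: What comes with zero-point energy?

A: That correction leaves a barrier in electronic energy with zero-point energy above the reactant at its lowest located minimum at ωB97M-V/def2-TZVP//B3LYP-D3(BJ)/def2-SVP in the gas phase that comes to 39.4 kcal/mol. The step then shows a barrier in enthalpy above the reactant at its lowest located minimum at ωB97M-V/def2-TZVP//B3LYP-D3(BJ)/def2-SVP in the gas phase that comes to 39.0 kcal/mol.

B: And the free energy?

A: The free energy of activation is the free energy of the saddle point minus that of the reactant at its lowest located minimum. The low modes after Grimme yield a barrier in free energy (low modes after Grimme, 1 M) above the reactant at its lowest located minimum at ωB97M-V/def2-TZVP//B3LYP-D3(BJ)/def2-SVP in the gas phase that comes to 39.9 kcal/mol.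

B: Now keep the geometries and change the functional.

A: On the geometries optimised at B3LYP-D3(BJ)/def2-SVP, the saddle point's and those of the minima on both sides, the barrier in electronic energy above the reactant at its lowest located minimum in the gas phase comes to 35.0 kcal/mol at B3LYP-D3(BJ)/def2-SVP, 33.0 kcal/mol at B3LYP-D3(BJ)/def2-TZVP, 42.3 kcal/mol at M06-2X/def2-TZVP, 36.6 kcal/mol at PBE0-D3(BJ)/def2-TZVP and 40.9 kcal/mol at ωB97M-V/def2-TZVP.

B: What does a continuum medium do?

A: Going from the gas phase to a conductor-like polarizable continuum model of acetonitrile at B3LYP-D3(BJ)/def2-SVP, in electronic energy, lowers the barrier, counted from the reactant at its lowest located minimum, by 1.8 kcal/mol.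

B: Where does the step lead?

A: The blind forecast of -3.0 kcal/mol for the reaction energy in electronic energy between the separate, relaxed molecules of the two sides at ωB97M-V/def2-TZVP//B3LYP-D3(BJ)/def2-SVP in the gas phase lies 13.8 kcal/mol under the calculated value. The path has a reaction energy in electronic energy between the minima at the two ends of the path at ωB97M-V/def2-TZVP//B3LYP-D3(BJ)/def2-SVP in the gas phase that comes to 12.2 kcal/mol.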